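Look first at what sits on the reacting atoms in `C[CH:4]=[N+:8]=[N-:5].CC(C)(C)O[C:3](C)=[CH2:1]>>CC(C)(C)O[C@:3]1(C)[C@H:4](C)[N:8]=[N:5][CH2:1]1`. C4 carries a methyl group and a hydrogen and is bonded to N8, with N5 at the end of the chain. C3 carries a methyl group and, through oxygen, a tert-butoxy group, and C1 is a methylene end. As drawn, from left to right, this step is a 1,3-dipolar cycloaddition of a diazo compound to an alkene. Which bonds must change? Two bonds form, C4-C3 and N5-C1, and the product is a five-membered ring that holds N8 and N5. C3-C1 drops to a single bond. C4-N8 drops to a single bond as well.

How high should the barrier be, from the structures alone? The forecaster reasoned that a diazo compound is a rather nucleophilic dipole. It thought that an electron-rich alkene would be a poor partner for it, and that the barrier should sit above that of a simple alkene. The forecaster expected the groups on C3 and C4 to raise the transition state further. And the energy of the whole step? The forecaster reasoned that two pi bonds traded for two sigma bonds should make it strongly negative. It thought that the lost conjugation with the ether oxygen would trim that gain, and that the groups around the new quaternary carbon should trim it too.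

Before you meet any number, here is the convention: energies are given in electronic energy at ωB97M-V/def2-TZVP//B3LYP-D3(BJ)/def2-SVP in the gas phase and a barrier is counted from the separated molecules, unless something else is named. What does the saddle point cost? You start from a 20.5 kcal/mol barrier at ωB97M-V/def2-TZVP//B3LYP-D3(BJ)/def2-SVP in the gas phase, in electronic energy, above the separated molecules. The blind forecast of 19.0 kcal/mol for the barrier in electronic energy above the separated molecules at ωB97M-V/def2-TZVP//B3LYP-D3(BJ)/def2-SVP in the gas phase came out 1.5 kcal/mol too low, which counts as a hit.

Now walk along the kinds of energy. The first stop shows a 21.9 kcal/mol barrier at ωB97M-V/def2-TZVP//B3LYP-D3(BJ)/def2-SVP in the gas phase, in electronic energy with zero-point energy, above the separated molecules. The second stop shows a 21.0 kcal/mol barrier at ωB97M-V/def2-TZVP//B3LYP-D3(BJ)/def2-SVP in the gas phase, in enthalpy, above the separated molecules. And once you reach free energy? The climb comes out as a 35.2 kcal/mol barrier at ωB97M-V/def2-TZVP//B3LYP-D3(BJ)/def2-SVP in the gas phase, in free energy (harmonic, 1 atm), above the separated molecules. Change the treatment of the low modes and you read a 35.7 kcal/mol barrier at ωB97M-V/def2-TZVP//B3LYP-D3(BJ)/def2-SVP in the gas phase, in free energy (low modes after Grimme, 1 atm), above the separated molecules.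

A standard state says which reference a free energy refers to, a fixed concentration for a dissolved molecule and a fixed pressure for a gas. Keep the harmonic treatment, take the other standard state, and you read a 33.3 kcal/mol barrier at ωB97M-V/def2-TZVP//B3LYP-D3(BJ)/def2-SVP in the gas phase, in free energy (harmonic, 1 M), above the separated molecules. With the low modes treated after Grimme, that same standard state gives a 33.8 kcal/mol barrier at ωB97M-V/def2-TZVP//B3LYP-D3(BJ)/def2-SVP in the gas phase, in free energy (low modes after Grimme, 1 M), above the separated molecules.

Where do you stand when the count begins? Start from the complex of the two partners and you read a 24.8 kcal/mol barrier at ωB97M-V/def2-TZVP//B3LYP-D3(BJ)/def2-SVP in the gas phase, in electronic energy, above the complex of the two partners. Take free energy from that same complex and you meet a 28.0 kcal/mol barrier at ωB97M-V/def2-TZVP//B3LYP-D3(BJ)/def2-SVP in the gas phase, in free energy (harmonic, 1 atm), above the complex of the two partners.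

And where does the step lead? The path ends with a -29.0 kcal/mol reaction energy at ωB97M-V/def2-TZVP//B3LYP-D3(BJ)/def2-SVP in the gas phase, in electronic energy, between the minima at the two ends of the path. The same path shows a -21.0 kcal/mol reaction energy at B3LYP-D3(BJ)/def2-SVP in the gas phase, in electronic energy, between the minima at the two ends of the path. The two sides show a -33.7 kcal/mol reaction energy at ωB97M-V/def2-TZVP//B3LYP-D3(BJ)/def2-SVP in the gas phase, in electronic energy, between the separate, relaxed molecules of the two sides. The blind forecast of -36.0 kcal/mol for the reaction energy in electronic energy between the separate, relaxed molecules of the two sides at ωB97M-V/def2-TZVP//B3LYP-D3(BJ)/def2-SVP in the gas phase came out 2.3 kcal/mol too low.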